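Question: for the insertion of the alkene of `C/C=C\N` into the central carbon-carbon bond of `[H]/N=C\C=O`, what does a forecast made from the structures alone say about the transition state and the barrier, and how does each guess stand against the calculation?

The forecaster could see the two reactants, the product `[H]/N=C\[C@@H](C)[C@@H](N)C=O`, the list of bonds that change, the level and the medium. It saw no length, no bond order, no charge and no energy. The labelled reaction is `[H]/N=[CH:9]\[CH:4]=O.C/[CH:1]=[CH:8]\N>>[H]/N=[CH:9]\[C@@H:1](C)[C@@H:8](N)[CH:4]=O`. Read off the drawing, C9 is the imine carbon and C4 the aldehyde carbon of one reactant. C1 bears the methyl group and C8 the amino group of the other reactant. C8-C4 forms, C1-C9 forms, and C4-C9 breaks. C8-C1 drops to a single bond. The imine and the carbonyl group are drawn unchanged on both sides. The four labelled carbons form a ring of four atoms at the transition state.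

The forecaster reasoned that a four-centre exchange between a sigma bond and a pi bond would give poor overlap among the changing bonds, so it expected a high barrier. It thought that the polarisation of the two partners would relieve this cost only in part. The forecaster argued that the amino group on C8 would push electron density toward C1, so that C1 should be the nucleophilic end of the alkene. It judged that C9 would be the electrophilic end of the other partner, since nitrogen and the formyl group were both thought to withdraw from it. The forecaster concluded that C1-C9 should be the more developed of the two new bonds at the transition state, with a length expected to be typical of a forming carbon-carbon bond. It reasoned that C4 could accept C8 only once C4-C9 had stretched, so C8-C4 was expected to be the longer of the two new bonds. The forecaster held that one developed bond, one weak bond and a partly broken C4-C9 would make a transition state that is neither reactant-like nor product-like.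

Now the geometry. At the saddle point the calculation gives lengths of 1.68 Å for C8-C4 and 2.24 Å for C1-C9 and 1.80 Å for C4-C9 at the transition state. For the two new bonds set side by side, C8-C4 at the transition state, 1.68 Å, is shorter than C1-C9, 2.24 Å.

The bond orders come next, and by bond order is meant the Wiberg bond order in the IAO basis, by charge the IAO charge, at B3LYP-D3(BJ)/def2-SVP on the data set's geometries. The calculation gives a bond order of 0.69 for C8-C4 at the transition state and a bond order of 0.24 for C1-C9. The breaking bond shows a bond order of 0.59 for C4-C9, and the former double bond shows a bond order of 1.15 for C8-C1. On how far each new bond has come: C8-C4 stands at 71% of its change in bond order, and C1-C9 stands at 25% of its change in bond order. The guess that C1-C9 would be the more developed new bond, and C8-C4 the longer, does not hold. For the breaking bond, C4-C9 stands at 42% of its change in bond order. As an average, the three forming and breaking bonds have made 46% of their change in bond order on average. The charges on the aldehyde carbon and on the amino-bearing carbon are given as 0.18 e on C4 and -0.06 e on C8.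

The energies need a convention: unless something else is named, an energy here is an electronic energy at B3LYP-D3/TZVP in the gas phase, and a barrier is counted from the separate reactants, each as the data set optimised it on its own. The energies are the RGD1 data set's own, at B3LYP-D3/TZVP; the set assigned the saddle point to this reaction with a trained classifier and reports no path followed from it at a DFT level; bond orders and charges are ours, at B3LYP-D3(BJ)/def2-SVP on the data set's geometries. The calculation gives a 59.2 kcal/mol barrier in electronic energy at B3LYP-D3/TZVP in the gas phase (above the separate reactants, each as the data set optimised it on its own). For the balance of the two sides it gives a reaction energy of -22.4 kcal/mol in electronic energy at B3LYP-D3/TZVP in the gas phase (between the molecules of the two sides, each as the data set optimised it on its own). For the back reaction it gives a reverse barrier of 81.7 kcal/mol in electronic energy at B3LYP-D3/TZVP in the gas phase (above the product as the data set optimised it on its own).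

The verdicts follow, guess by guess. On the bond from the amino-bearing carbon to the aldehyde carbon: the blind forecast of 2.45 Å for C8-C4 at the transition state came out 0.77 Å too long. On the bond from the methyl-bearing carbon to the imine carbon: the forecast of 2.10 Å for C1-C9 came out 0.14 Å too short, which counts as a hit. On the position of the saddle point: the blind forecast that the transition state would be central holds: the transition state is central. On the height: the blind forecast of 55.0 kcal/mol for the barrier in electronic energy at B3LYP-D3/TZVP in the gas phase (above the separate reactants, each as the data set optimised it on its own) came out 4.2 kcal/mol too low.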